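`C=C/[CH:4]=[CH:3]\[CH:7]=[CH:9]/[CH2:2]c1ccoc1>>C=C[CH2:4]/[CH:3]=[CH:7]\[CH:9]=[CH:2]\c1ccoc1`

`C=C/[CH:4]=[CH:3]\[CH:7]=[CH:9]/[CH2:2]c1ccco1>>C=C[CH2:4]/[CH:3]=[CH:7]\[CH:9]=[CH:2]\c1ccco1`

Each of the two reactions drawn here, read from left to right, is a [1,5]-sigmatropic hydrogen shift.

The single change between the two structures is the ring carbon through which the furan ring is joined to the chain: in the 3-furyl member that carbon is separated from the ring oxygen by one ring carbon, and in the 2-furyl member it is bonded directly to the ring oxygen. Each reactant is a furan, a five-membered ring with one oxygen atom, that carries an open chain of seven carbons with three carbon-carbon double bonds. C2 is the saturated chain carbon; it holds the ring and H2. From C2 the chain runs through C9, C7 and C3 to C4, which bears a terminal vinyl group. In both reactions the H2-C4 bond forms and the H2-C2 bond breaks. C9-C7 and C3-C4 drop to single bonds, while C2-C9 and C7-C3 rise to double bonds. The furyl group, the one group that differs, sits directly on C2, a reacting atom that gives up H2. In each product C4 is a saturated carbon between the vinyl group and the C7-C3 double bond, and C2 is a doubly bonded carbon that carries the intact furan ring.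

Two barriers that lie 1.0 kcal/mol or less apart count as too close to call; one set of geometries, from the gas phase, serves both media; for either member a barrier is the height above the reactant at its lowest located minimum; every barrier below is an electronic energy at B3LYP-D3(BJ)/def2-SVP.

The 3-furyl member's barrier stands at 36.4 kcal/mol and the 2-furyl member's at 35.2 kcal/mol in the gas phase, a gap of 1.2 kcal/mol with the 2-furyl member as the lower.

The barriers in a conductor-like polarizable continuum model of toluene are 36.9 kcal/mol for the 3-furyl member and 35.6 kcal/mol for the 2-furyl member; the gap is 1.3 kcal/mol, and the lower barrier is the 2-furyl member's.

From the gas phase to the conductor-like model of toluene the 3-furyl member's barrier moves by +0.5 kcal/mol and the 2-furyl member's by +0.4 kcal/mol; the gap between the two, counted as the 2-furyl member's barrier less the 3-furyl member's, changes from -1.2 kcal/mol to -1.3 kcal/mol, by 0.1 kcal/mol.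

Among 243 counted pairs that 139 reactions of the class form, the median size of a barrier's move is 0.3 kcal/mol, that of a gap's move 0.1 kcal/mol; 0.2 kcal/mol or less is the move of eight gaps in ten; the order that is called in the gas phase, in 113 pairs, stands in the conductor-like model of toluene in 109, is turned round in none and is too close to call in 4; this pair is one of those counted.

When a further pair of the class is taken up, the gap in the conductor-like model of toluene is estimated as the gap in the gas phase, plus or minus 0.2 kcal/mol in eight cases of ten; against a gap's 0.1 kcal/mol, a barrier's own median move is 0.3 kcal/mol: twice as much or more; these numbers leave aside how near the continuum model comes to the truth.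

For this pair the gap's move is 0.1 kcal/mol: within the 0.2 kcal/mol that covers eight cases of ten; the 2-furyl member has the lower barrier in the gas phase and in the conductor-like model of toluene alike: the order holds.

How often such an estimate holds was counted on some computed cases of the class; for further cases it may hold less often.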